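`C[C@]1([CH:5]=[O:9])[NH:1][CH2:7]1`

Start with what the drawing alone can vouch for. A three-membered ring holds N1, C7 and a quaternary carbon, and that quaternary carbon carries a methyl group and a formyl group. The formyl carbon is C5, double-bonded to O9. N1 bears H1, and C7 bears H7 as one of its two hydrogens. So the two atoms that give up hydrogen both stand next to the ring carbon that holds the formyl group. The reaction as drawn is `C[C@]1([CH:5]=[O:9])[NH:1][CH2:7]1>>C[C@]1([CH2:5][OH:9])[N:1]=[CH:7]1`.

Reading both sides gives the list of bonds: C5-H7 and O9-H1 form, while C7-H7 and N1-H1 break. C7-N1 rises to a double bond, and C5-O9 drops to a single bond. Two hydrogens therefore cross between the ring and the formyl group, H7 from C7 to C5 and H1 from N1 to O9. At the transition state the reacting atoms form a ring of six atoms. The drawing says nothing on how hard this step is, or in what sequence the atoms move.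

What could one expect from the structures alone? The forecaster reasoned that both transfers would be geometrically awkward. It argued that the transition state would need a compressed and eclipsed geometry. The forecaster thought that no acid or base partner would be there to offer charge stabilisation. It guessed a figure for the barrier from this awkwardness. The forecaster expected the motion of H7 from C7 to C5 to drive the process. It reasoned that O9 would then pull H1 across from N1. C7-H7 should therefore change before N1-H1. The forecaster concluded that the path would run in two stages. It pictured those two stages passing through a single transition state. The transition state should be central, since the new bonds would not yet be complete.

All of that is reasoning from a drawing, and each part of it needs a test. What do the numbers refer to? The level is B3LYP-D3(BJ)/def2-SVP in the gas phase and the energies are given in electronic energy, unless something else is named; a barrier is counted from the minimum at the reactant end of the path. By bond order is meant the Wiberg bond order in the IAO basis, by charge the IAO charge.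

The first thing to look at is where H7 and H1 stand, measured against the atoms that hold them and the atoms that will receive them. 1% into the stretch of the path in which the bonds change, the electronic energy at B3LYP-D3(BJ)/def2-SVP in the gas phase stands at 34.0 kcal/mol above the minimum at the reactant end of the path; C5-H7 is 1.88 Å long (bond order 0.05), O9-H1 is 1.83 Å long (0.06), C7-H7 is 1.13 Å long (0.88), N1-H1 is 1.02 Å long (0.85).

Where along that stretch does the energy reach its top? The transition state comes at 43% of the stretch of the path in which the bonds change. And how high is that top? Its height is an 81.3 kcal/mol barrier in electronic energy above the minimum at the reactant end of the path at B3LYP-D3(BJ)/def2-SVP in the gas phase. Right beside it stands an 85.9 kcal/mol barrier in electronic energy above the minimum at the reactant end of the path at ωB97M-V/def2-TZVP//B3LYP-D3(BJ)/def2-SVP in the gas phase. The blind forecast of 60.0 kcal/mol for the barrier in electronic energy above the minimum at the reactant end of the path at B3LYP-D3(BJ)/def2-SVP in the gas phase was 21.3 kcal/mol too low. As to where the saddle point sits, the blind forecast that the transition state would be central holds: judged by how far the bond changes have come, the transition state is central.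

Which bonds have come furthest at that saddle point? At the transition state, C7-H7 is further along than N1-H1, and at the transition state, N1-H1 and O9-H1 are about equally far along.

A single snapshot cannot give a sequence, so the whole stretch has to be asked. Do the bonds move one after the other, or all at once? The marks to compare are those of the two bonds that break. C7-H7 reaches half of its change at 30% of the stretch of the path in which the bonds change, and N1-H1 reaches half of its change at 63% of that stretch. Concerning the sequence, the blind forecast that C7-H7 would change before N1-H1 along the path holds: along the path N1-H1 lags behind C7-H7.

The bonds that form need the same test. C5-H7 reaches half of its change at 34% of the stretch of the path in which the bonds change, and O9-H1 reaches half of its change at 63% of that stretch. How do the two bonds at H7 relate to each other and to the bond at O9? Along the path C7-H7 and C5-H7 change together, and along the path O9-H1 lags behind C7-H7.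

How many stages does the path have, then? The blind forecast that the path would run in two stages does not hold: along the path the bonds change in one stage.

The last place to look lies past the saddle point, at the same four distances: which atoms hold the two hydrogens now? 74% into the stretch of the path in which the bonds change, the electronic energy at B3LYP-D3(BJ)/def2-SVP in the gas phase stands at 54.1 kcal/mol above the minimum at the reactant end of the path; C5-H7 is 1.14 Å long (bond order 0.89), O9-H1 is 1.11 Å long (0.66), C7-H7 is 2.04 Å long (0.03), N1-H1 is 1.49 Å long (0.22). Note that the point at 74% of that stretch is not the path's end: its energy stands 30.3 kcal/mol above the minimum at the product end of the path. The step has a 23.8 kcal/mol reaction energy in electronic energy between the minima at the two ends of the path at B3LYP-D3(BJ)/def2-SVP in the gas phase.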